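A: The moving part is a single bond between aromatic rings, and each molecule here has its own such bond. In each the step is a biaryl-type turn through the plane.

B: Where do the geometries come from?

A: OrbMol v2 (a neural network potential) gave the energies and coordinates.

B: Then show me the structures, starting with the sulfonyl compound.

A: Here is molecule A: `C1[C@H](C(O)=O)CN(S(=[O:7])([c:5]2ccc[cH:3][c:8]2-[c:1]2[c:4](ccc[cH:2]2)Cl)=O)CC1`. Atoms C8 and C1 each belong to a benzene ring, and the bond C8-C1 joins those rings. Further out, the sulfonyl sulfur is bonded to the nitrogen of a piperidine ring, and that ring carries a carboxylic acid. Around C8-C1 of molecule A, C4 bears a chlorine, C2 bears a hydrogen, C5 bears a sulfonyl group and C3 bears a hydrogen.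

B: And its path?

A: Going through the plane brings C5 of molecule A past C2 and C3 past C4. At the top of the barrier the twist about C8-C1 of molecule A comes to 7°; it is about 70° in the starting form and about 85° in the final form.

B: Next comes molecule B: `c1(Cl)c[cH:10][c:14]([c:16]([Cl:12])c1)-[c:9]1[c:11](c(C)nc([cH:15]1)C(NC)=O)C#N`. Here C9 lies in a pyridine ring and C14 in a benzene ring, with C14-C9 between them. The ring nitrogen of the pyridine sits between the carbon holding a methyl group and the carbon holding an amide, and the amide nitrogen holds a methyl group of its own. The benzene ring holds a further chlorine across from C14. Of the four atoms beside the axis of molecule B, C16 bears a chlorine, C10 bears a hydrogen, C11 bears a cyano group and C15 bears a hydrogen. In the flat form of molecule B C16 lines up with C15, and C10 with C11. At the top of the barrier the angle between the two ring planes of molecule B comes to 0°; it is about 60° in the starting form and about 60° in the final form.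

A: Last is molecule C: `OC(c1c(/C=C/C(=O)Nc2ccccc2)[c:22]([CH3:24])[c:19](-[c:17]2[cH:18]cc(c[c:21]2Cl)Cl)[nH:20]1)=O`. Atom C19 belongs to a pyrrole ring and C17 to a benzene ring, and C19-C17 is the bond that turns. The ring nitrogen N20 is bonded to C19 and to the carbon holding a carboxylic acid. The pyrrole also holds a chain with a double bond, ending in an amide whose nitrogen holds a phenyl ring. The benzene ring holds a further chlorine across from C17. Next to the axis of molecule C, C22 bears a methyl group, N20 bears a hydrogen, C21 bears a chlorine and C18 bears a hydrogen. At the top of the barrier C22 of molecule C faces C18 and N20 faces C21. At the top of the barrier the twist about C19-C17 of molecule C comes to 1°; it is about 50° in the starting form and about 55° in the final form.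

B: How do the barriers rank across this set?

A: The measure is gas-phase electronic energy, from the first minimum. The calculation yields a 5.1 kcal/mol barrier for molecule C and a 13.0 kcal/mol barrier for molecule B. Beside those stands a 23.9 kcal/mol barrier for molecule A. One starting conformer of each molecule was followed.

B: Put in sequence, the answer reads plainly. The barriers rise in the order molecule C, molecule B, molecule A.

A: What happens at the contacts?

B: Where C5 of molecule A passes C2, O7···H2 closes to 1.96 Å at the top of the barrier. Where C16 of molecule B passes C15, Cl12···H15 closes to 2.23 Å at the top of the barrier. At the top of the barrier, where C22 of molecule C meets C18, H24···H18 is down to 2.02 Å.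

A: And the ends of each path?

B: The end of molecule A lies 3.0 kcal/mol above the start. The end minus the start of molecule B is 0.0 kcal/mol, too little to call one the lower. The end minus the start of molecule C is 0.0 kcal/mol, too little to call one the lower.

A: Do these compounds share everything apart from the atoms at the bond?

B: The molecules differ in more than the groups next to the axis.

A: How many saddle points did we chase?

B: Each molecule has a single computed saddle point here, and others may exist.

A: What reference stands behind those energies?

B: The potential was trained to match ωB97M-V with def2-TZVPD.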